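Which of all these numbers is the barrier of this step?

The bonds to be made in `O=S(=O)(c1ccccc1)[C:5]([CH:4]=[CH2:7])=[CH2:3].FC(F)[CH:8]=[O:2]>>O=S(=O)(c1ccccc1)[C:5]1=[CH:4][CH2:7][O:2][C@H:8](C(F)F)[CH2:3]1` are C3-C8 and C7-O2. In the same step C8-O2 drops to a single bond, C3-C5 drops to a single bond, C4-C7 drops to a single bond, and C5-C4 rises to a double bond. As drawn, from left to right, this step is a hetero-Diels-Alder reaction of a diene with a heterodienophile. The new ring holds six atoms: C5, C4, C7, O2, C8 and C3. The saddle point we are talking about is the exo one, with the difluoromethyl group as the reference group.

Now your question can be put more exactly. How high is the climb to this saddle point, how does that number move from one kind of energy to the next, and from where is it counted?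

Let us fix the ground first: unless something else is named, an energy here is an electronic energy at ωB97M-V/def2-TZVP on geometries from B3LYP-D3(BJ)/def2-SVP in the gas phase and a barrier is counted from the separated molecules. On that ground the step has a barrier of 17.7 kcal/mol at ωB97M-V/def2-TZVP//B3LYP-D3(BJ)/def2-SVP in the gas phase, in electronic energy, above the separated molecules. The next stop along the way brings a barrier of 19.7 kcal/mol at ωB97M-V/def2-TZVP//B3LYP-D3(BJ)/def2-SVP in the gas phase, in electronic energy with zero-point energy, above the separated molecules. Turning to enthalpy, the step shows a barrier of 18.8 kcal/mol at ωB97M-V/def2-TZVP//B3LYP-D3(BJ)/def2-SVP in the gas phase, in enthalpy, above the separated molecules. Turning to free energy, it shows a barrier of 33.9 kcal/mol at ωB97M-V/def2-TZVP//B3LYP-D3(BJ)/def2-SVP in the gas phase, in free energy (harmonic, 1 atm), above the separated molecules.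

The soft vibrations can be handled in another way. Low modes after Grimme means that each vibration's entropy is placed between that of a harmonic oscillator and that of a free rotor, the softer the vibration the closer to the rotor, while zero-point energy and enthalpy stay harmonic. With that treatment the step shows a barrier of 34.4 kcal/mol at ωB97M-V/def2-TZVP//B3LYP-D3(BJ)/def2-SVP in the gas phase, in free energy (low modes after Grimme, 1 atm), above the separated molecules.

The standard state comes last among the kinds of energy. In the harmonic treatment the new standard state brings a barrier of 32.0 kcal/mol at ωB97M-V/def2-TZVP//B3LYP-D3(BJ)/def2-SVP in the gas phase, in free energy (harmonic, 1 M), above the separated molecules. With the low modes after Grimme it brings a barrier of 32.5 kcal/mol at ωB97M-V/def2-TZVP//B3LYP-D3(BJ)/def2-SVP in the gas phase, in free energy (low modes after Grimme, 1 M), above the separated molecules.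

Up to here every barrier has started at the separated molecules. The two partners also form a complex, and that minimum at the reactant end of the path is a starting point of its own. Taking it as the zero, the step has a barrier of 22.7 kcal/mol at ωB97M-V/def2-TZVP//B3LYP-D3(BJ)/def2-SVP in the gas phase, in electronic energy, above the complex of the two partners. The same zero brings a barrier of 26.5 kcal/mol at ωB97M-V/def2-TZVP//B3LYP-D3(BJ)/def2-SVP in the gas phase, in free energy (harmonic, 1 M), above the complex of the two partners.

How far apart do the two zeros lie? Counted from the complex of the two partners the barrier in electronic energy at B3LYP-D3(BJ)/def2-SVP in the gas phase is 7.8 kcal/mol higher than counted from the separated molecules. One caution: in a basis of this size each partner borrows the other's basis functions once the two are close, which lowers the complex and the transition state by a few kcal/mol against the separated molecules (basis-set superposition).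

Where does the step lead? The step has a -31.4 kcal/mol reaction energy at ωB97M-V/def2-TZVP//B3LYP-D3(BJ)/def2-SVP in the gas phase, in electronic energy, between the minima at the two ends of the path. The path shows a -29.5 kcal/mol reaction energy at B3LYP-D3(BJ)/def2-SVP in the gas phase, in electronic energy, between the minima at the two ends of the path.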